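At the reactant end of the path stands `O1[C@H]2[CH2:4][C@H:5]2[C@H:6]1[C:3]#[N:7]`, with every bond as drawn. An oxygen-containing ring of four atoms shares one edge with a cyclopropane, and the ring carbon C6 next to the oxygen carries the cyano group, C3 triply bonded to N7. C6 is also bonded to C5, one of the two carbons common to the rings. C4 is the methylene carbon of the cyclopropane, and H4 is one of its hydrogens. The product is `O(C1[CH:4]=[CH:5]1)[CH:6]=[C:3]=[NH:7]`, and the whole change is written `O1[C@H]2[CH2:4][C@H:5]2[C@H:6]1[C:3]#[N:7]>>O(C1[CH:4]=[CH:5]1)[CH:6]=[C:3]=[NH:7]`.

Comparing the two structures gives the list of events. The bond C6-C5 breaks, which opens the four-membered ring and leaves the oxygen as a bridge between two fragments. The bond C4-H4 breaks, and the bond N7-H4 forms, so the hydrogen travels from the cyclopropane carbon to the nitrogen. Within the three-membered ring, C4-C5 rises to a double bond, giving a cyclopropene. On the other side, C3-C6 rises to a double bond, while N7-C3 goes from the drawn triple bond to a double bond. The atoms H4, C4, C5, C6, C3 and N7 make up a ring of six reacting atoms at the transition state.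

Several questions are open. Does the path run through one event or several? Where on it does the transition state lie? How far have the breaking bonds come there? How high is the barrier?

Two conventions are needed to follow the path. For the bonds, bond orders are Wiberg bond orders in the IAO basis and charges are IAO charges. For the energies, what follows is electronic energy at B3LYP-D3(BJ)/def2-SVP in the gas phase wherever nothing else is named, with each barrier counted from the minimum at the reactant end of the path.

The place to look at the start of the stretch is the distance between H4 and N7, beside the ring bond from C6 to C5: 4% into the stretch of the path in which the bonds change, the electronic energy at B3LYP-D3(BJ)/def2-SVP in the gas phase stands at 26.0 kcal/mol above the minimum at the reactant end of the path; N7-H4 is 1.93 Å long (bond order 0.04), C4-H4 is 1.09 Å long (0.90), C6-C5 is 1.76 Å long (0.88).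

On the shape of the path, the calculation finds that the path runs in one stage. The midpoints of the three drawn events locate them on it: C6-C5 is half changed at 60% of the stretch of the path in which the bonds change, C4-H4 is half changed at 63% of that stretch, and N7-H4 is half changed at 65% of that stretch.

The top of the path is the next thing to locate. According to the calculation, the transition state lies at 68% of that stretch, and judged by how far the bond changes have come, the transition state is late. For the two breaking bonds, C6-C5 and C4-H4 are about equally far along at the transition state.

Beyond the top, the hydrogen and its two partners are again the atoms to watch, along with the gap opened in the former four-membered ring: 76% into the stretch of the path in which the bonds change, the electronic energy at B3LYP-D3(BJ)/def2-SVP in the gas phase stands at 72.8 kcal/mol above the minimum at the reactant end of the path; N7-H4 is 1.09 Å long (bond order 0.70), C4-H4 is 1.68 Å long (0.16), C6-C5 is 2.30 Å long (0.19).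

There remains the height of the path. The calculation gives a barrier of 74.9 kcal/mol in electronic energy above the minimum at the reactant end of the path at B3LYP-D3(BJ)/def2-SVP in the gas phase. With the energy taken anew on the same geometries, it gives a barrier of 84.3 kcal/mol in electronic energy above the minimum at the reactant end of the path at ωB97M-V/def2-TZVP//B3LYP-D3(BJ)/def2-SVP in the gas phase.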